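Look at the structures, and start with the groups on the atoms that react: `[CH:3]#[N+:4][CH2-:9].CO/[CH:2]=[CH:7]/C#N>>CO[C@H:2]1[CH2:9][N:4]=[CH:3][C@@H:7]1C#N`. As drawn, from left to right, this step is a 1,3-dipolar cycloaddition of a nitrile ylide to an alkene.

Which molecule is which? On the left stands the nitrile ylide, a chain of three atoms: C3, N4 and C9. What sits on each of them? C3 is a terminal carbon with one hydrogen, and a triple bond joins it to N4. N4 carries the formal positive charge and has no hydrogen. C9 is a methylene end with two hydrogens and the formal negative charge, on a single bond to N4. Beside the ylide you see the alkene, with its double bond between C2 and C7. Each of these two carbons carries one hydrogen. C2 bears the methoxy group through its oxygen, and C7 bears the cyano group through the cyano carbon. As drawn, those two groups lie trans across the double bond.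

Which bonds change? Two bonds form, each from an end of the ylide to a carbon of the alkene. C3-C7 forms, joining the terminal carbon to the carbon with the cyano group. C9-C2 forms, joining the methylene end to the carbon with the methoxy group. C7-C2 drops to a single bond. And N4-C9? You see it drawn as a single bond on both sides of the arrow.

What is new in the product? You now have a neutral five-membered ring of C2, C9, N4, C3 and C7. A double bond joins N4 and C3, and C2 and C7 are stereocentres, one with the methoxy group and one with the cyano group.

B3LYP-D3(BJ)/def2-SVP, gas phase, for energies, geometries and harmonic frequencies alike; in this class two molecules meet at the saddle point, and both barriers count from the separated molecules. Zero-point energy is what a molecule's vibrations keep at absolute zero; a barrier takes in its change from starting point to saddle point. A correction of +0.8 kcal/mol leads from 7.4 kcal/mol in electronic energy to 8.2 kcal/mol with zero-point energy. 104 reactions of the class are counted: their median correction is +1.4 kcal/mol, and four of five run from +1.0 kcal/mol to +1.6 kcal/mol. For a further reaction of the class: its electronic barrier plus 1.4 kcal/mol, margin 0.4 kcal/mol: enough in at least four of five counted reactions. Here: 8.8 kcal/mol by the sum, 8.2 kcal/mol by the calculation: 0.6 kcal/mol apart, outside the margin.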